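Which bonds have to be made and broken, atom label by atom label? Read them off the reaction as drawn: `Clc1ccc([N:5]=[N+:7]=[N-:4])cc1.CO[CH:9]=[CH2:6]>>CO[C@H:9]1[N:4]=[N:7][N:5](c2ccc(Cl)cc2)[CH2:6]1`. The step drawn here, read from left to right, is a 1,3-dipolar cycloaddition of an azide to an alkene. On the left you have para-chlorophenyl azide, whose chain of three nitrogens runs from N5 on the aryl ring through N7, with the formal plus charge, to N4, with the formal minus charge. Its partner is methyl vinyl ether, where C9 bears the methoxy group and one hydrogen, and C6 is the terminal methylene carbon. Which new bonds do you need? Two: N5-C6 closes between the aryl-bearing nitrogen and the methylene end, and N4-C9 closes between the terminal nitrogen and the methoxy-bearing carbon. What has to give way? No atom leaves its partner; the double bond C6-C9 drops to a single bond, and N5-N7 drops to a single bond. And what do you get? The product is a ring of five atoms, with C9 drawn as a stereocentre. One level serves throughout, B3LYP-D3(BJ)/def2-SVP, and the energies are electronic; every structure stays as optimised in the gas phase; a solvent model changes the energy alone; the zero of every barrier is the separated molecules. For this step the calculation gives a barrier of 17.3 kcal/mol in the gas phase and of 17.9 kcal/mol in a conductor-like polarizable continuum model of toluene; that makes a shift of +0.6 kcal/mol. Taking the 759 counted steps of the class together, the median shift of the barrier is +0.9 kcal/mol; eight of ten lie between +0.4 kcal/mol and +1.6 kcal/mol; this step, itself counted, lies within that span. When a further step of the class is taken up, add 0.9 kcal/mol to the value in the gas phase, and the result estimates that step's barrier in the conductor-like model of toluene; the margin that goes with the estimate is 0.7 kcal/mol, the span's greatest distance from the median; the margin takes up the spread of the shift: how near a continuum model comes to a real solvent is another matter; with 0.7 kcal/mol of margin on 0.9 kcal/mol, eight cases of ten share the sign of the shift, while its size runs from +0.4 kcal/mol to +1.6 kcal/mol. For the step at hand, 17.3 kcal/mol plus 0.9 kcal/mol gives 18.2 kcal/mol; the calculation in the conductor-like model of toluene gives 17.9 kcal/mol; the two lie 0.3 kcal/mol apart, inside the margin; without the 0.9 kcal/mol of the rule the gap is 0.6 kcal/mol.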